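Start at the reactant end of the path, before any bond has started to change. You have two molecules in front of you, and the step as drawn runs like this: `C[N:1]=[C:6]=Nc1ccccc1Cl.C[C:2](=[O:8])[OH:3]>>C[NH:1]/[C:6](=N/c1ccccc1Cl)[O:8][C:2](C)=[O:3]`. Take the left molecule on its own, `C[N:1]=[C:6]=Nc1ccccc1Cl`. Its central carbon, C6, carries two double bonds: one to N1, which bears a methyl group, and one to a second nitrogen, which bears a benzene ring with a chlorine on a ring carbon ortho to that nitrogen. Now the right molecule, `C[C:2](=[O:8])[OH:3]`. Here C2 carries a methyl group, a double bond to O8 and a single bond to O3, and O3 carries H3.

Now read across to the right-hand side, `C[NH:1]/[C:6](=N/c1ccccc1Cl)[O:8][C:2](C)=[O:3]`. The former H3 stands on N1 there, O8 is bonded to C6, and O3 no longer carries a hydrogen. You can list what that demands of the drawing. Two bonds form, N1-H3 and C6-O8, and one breaks, O3-H3. In the same step, N1-C6 drops to a single bond, O8-C2 drops to a single bond, and C2-O3 rises to a double bond. What class of step is this?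

As drawn, from left to right, this step is an addition of a carboxylic acid to a carbodiimide over a ring of six, giving the O-acylisourea.

Two conventions for everything you will now read. Unless something else is named, an energy here is an electronic energy at B3LYP-D3(BJ)/def2-SVP in the gas phase, and a barrier is counted from the complex of the two partners. Bond orders are Wiberg bond orders in the IAO basis and charges are IAO charges.

Where along the path does the transition state lie? The transition state comes at 38% of the stretch of the path in which the bonds change. Keep your eye on H3, N1 and O3, and on the pair C6 and O8: at 38% of the stretch of the path in which the bonds change the electronic energy at B3LYP-D3(BJ)/def2-SVP in the gas phase is 14.4 kcal/mol above the complex of the two partners, with N1-H3 at 1.22 Å (bond order 0.50), C6-O8 at 2.08 Å (0.24), O3-H3 at 1.27 Å (0.37).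

How high is the climb? The computed answer is a barrier of 14.4 kcal/mol in electronic energy above the complex of the two partners at B3LYP-D3(BJ)/def2-SVP in the gas phase. Right beside it stands a barrier of 17.3 kcal/mol in electronic energy above the complex of the two partners at ωB97M-V/def2-TZVP//B3LYP-D3(BJ)/def2-SVP in the gas phase.

Do O3-H3 and N1-H3 change together or one after the other? Along the path O3-H3 and N1-H3 change together. And where does C6-O8 stand against them at the transition state? At the transition state, N1-H3 is further along than C6-O8, and O3-H3 is further along than C6-O8 at the transition state. The path runs in one stage.

Now look again at C6-O8 and at the former H3 on N1: at 74% of the stretch of the path in which the bonds change the electronic energy at B3LYP-D3(BJ)/def2-SVP in the gas phase is 2.8 kcal/mol above the complex of the two partners, with N1-H3 at 1.03 Å (bond order 0.77), C6-O8 at 1.59 Å (0.73), O3-H3 at 1.63 Å (0.11). In the calculation, at 74% of that stretch the path is not yet at its end: the energy there lies 11.7 kcal/mol above the minimum at the product end of the path. The calculation gives a reaction energy of -8.9 kcal/mol in electronic energy between the minima at the two ends of the path at B3LYP-D3(BJ)/def2-SVP in the gas phase.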